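Which bonds must be made and which must be broken in the step `COC(=O)OC[C:8](COC(=O)OC)=[O+:3][O-:6].[OH2:5]>>COC(=O)OC[C:8](COC(=O)OC)([O:3][OH:6])[OH:5]`?

C8-O5 and O6-H5 are the two new bonds, and O5-H5 is the bond that breaks. The step drawn here, read from left to right, is an addition of the O-H bond of a single water or alcohol molecule across a carbonyl oxide, computed in the gas phase.

Let us take the left side one molecule at a time, with the labels in hand. The carbonyl oxide is `COC(=O)OC[C:8](COC(=O)OC)=[O+:3][O-:6]`. C8 is its central carbon, and it is joined to O3 by a double bond. O3 carries a formal positive charge and is singly bonded to O6, which carries a formal negative charge. C8 also bears two methylene carbons, and each of these is joined through an oxygen to a methyl carbonate group, which makes the two arms on C8 identical as drawn. The other molecule on this side, `[OH2:5]`, is water: O5 is its oxygen, and H5 is one of its two hydrogens.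

Now look at the right side, `COC(=O)OC[C:8]([OH:5])(COC(=O)OC)[O:3][OH:6]`, a single neutral molecule. The C8-O3 bond drops to a single bond, and C8 now has four single bonds, to the two methylene carbons, to O3 and to O5. O5 stands on C8 as a hydroxyl group, with the second hydrogen of the water still on it. H5 passes from O5 to O6. O3 and O6 now make up a hydroperoxy group on C8, with H5 at its end, and neither oxygen bears a formal charge.

Electronic energies in the gas phase are used throughout; one set of geometries, optimised at B3LYP-D3(BJ)/def2-SVP, serves both levels; a reaction energy is the difference between the separate, relaxed molecules of the two sides. The reaction energy of this step is -50.6 kcal/mol at B3LYP/def2-SVP, -51.1 kcal/mol at B3LYP-D3(BJ)/def2-SVP, a shift of -0.5 kcal/mol. Within the class, over 95 counted steps, the median shift is -4.5 kcal/mol and eight of ten fall between -6.9 kcal/mol and -2.8 kcal/mol; among those counted, this step lies over that span. As to a further step of the class, the reaction energy at B3LYP-D3(BJ)/def2-SVP is estimated as the one at B3LYP/def2-SVP less 4.5 kcal/mol, allowing 2.4 kcal/mol, that span's farthest reach from its median; such a margin covers the move from one level to the other and says nothing of the error left at the second. For this step the rule yields -50.6 kcal/mol less 4.5 kcal/mol, that is -55.1 kcal/mol, against -51.1 kcal/mol at B3LYP-D3(BJ)/def2-SVP, 4.0 kcal/mol away, outside the margin.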